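The drawn reaction is `c1cc(c(cc1C(=O)OC[C:1]#[CH:6])NC(=O)COc1ccccc1)O.C([N:7]=[N+:4]=[N-:8])c1ccc(F)cc1>>c1cc(F)ccc1C[n:7]1[cH:6][c:1]([n:8][n:4]1)COC(=O)c1ccc(O)c(c1)NC(COc1ccccc1)=O`. The substrate ends in a terminal alkyne. C1 carries a methylene that joins it to the ester oxygen, and C6 carries the terminal hydrogen. The ester group sits on a benzene ring that also bears a hydroxyl group and an amide nitrogen. The fluorobenzyl azide carries a chain of three nitrogens: N7 on the benzylic methylene, N4 in the middle and N8 at the end. In the product C6 is bonded to N7 and C1 to N8. The product carries a five-membered ring. This is a cycloaddition of an azide to a terminal alkyne that gives the 1,4-triazole.

How high should the barrier be? The forecaster saw the drawings, the changing bonds, the method and the questions, and no number. The forecaster judged the alkyne to be only weakly activated. It reasoned that the ester oxygen would exert a mild inductive pull through the methylene. The forecaster assumed that a methylene would insulate the fluorobenzyl group too, so that the azide should behave much like a simple alkyl azide. The barrier should then lie close to that of a plain alkyl azide adding to a propargyl derivative. It reasoned that the main cost would be bending both partners out of their linear shapes. That cost should be paid before much bonding was gained. It thought that the attraction between the bound partners would add to the barrier. It reasoned that part of that attraction might remain at the transition state.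

How long should the new bonds be at the transition state? The forecaster expected C6-N7 to be the shorter forming bond. It reasoned that the terminal carbon C6 could approach more closely and would carry the larger alkyne orbital coefficient. It reasoned that the substituted nitrogen N7 would be the more electron-rich end of the azide. The forecaster expected C1-N8 at the substituted alkyne carbon to be the longer bond.

Now the calculation. Both energies and geometries stem from OrbMol v2 (a neural network potential). The potential was built to copy ωB97M-V/def2-TZVPD. A small network trained on similar steps at the potential's target DFT level corrected both geometries and energies. Barriers are counted from the partners' complex, in gas-phase electronic energy.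

How high does the barrier lie? The climb comes out as a 23.6 kcal/mol barrier. The blind forecast of 21.0 kcal/mol for the barrier was 2.6 kcal/mol too low. The whole step comes with an energy of reaction of -72.5 kcal/mol, between the path's two minima. The barrier is counted from a single conformer and arrangement of the partners, and a lower one is not ruled out.

How far have the bonds changed at the saddle point? Bond orders (Wiberg) and charges were computed with GFN2-xTB. The alkyne and azide bonds show a bond order of 2.57 for C6-C1 in the transition structure, a bond order of 1.46 for N7-N4 and a bond order of 2.10 for N4-N8. The new bonds stand at a bond order of 0.28 for C6-N7 and a bond order of 0.26 for C1-N8.

How long are the new bonds? The product side shows a C6-N7 separation of 1.35 Å at the path's end and a C1-N8 distance of 1.36 Å at the product end of the path. And at the transition state? The computed structure has C6-N7 at 2.09 Å at the saddle point. The guess of 2.11 Å for C6-N7 was 0.02 Å too long. Next comes a C1-N8 distance of 2.17 Å in the transition state. The forecast of 2.24 Å for C1-N8 turned out 0.07 Å too long.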